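The forecaster reasoned that a methoxy oxygen hopping between two carbons while a small fragment leaves would have to go through a tight four-membered arrangement. Let us put the structures on the board beside that thought. The reactant is `[H]/N=[CH:1]/[CH:6]=[CH:3]\[O:5]C`, and the products are `[H]/N=[CH:1]/[O:5]C` and `[CH:3]#[CH:6]`. Reading the drawings ourselves: C1-O5 forms, C1-C6 breaks and C3-O5 breaks. The four atoms C1, C6, C3 and O5 make up the ring of the transition state.

Now the rest of the forecast. The forecaster argued that a four-centre shift of this kind is disfavoured by orbital symmetry and by the tightness of the ring, so the barrier should be high. It thought that the imine nitrogen next to the new carbon-oxygen bond would stabilise the product side, and that this should temper the climb somewhat. The forecaster held that the imine group would make C1 electrophilic, which should help the oxygen lone pair to approach. For the geometry, the forecaster pictured C1-C6 as stretched beyond a single bond but still holding. It expected the new C1-O5 contact to sit at a like distance, since the forecaster assumed that the partial bonds of a four-centre shift would be matched. With both partial bonds pictured as partly made and partly broken, the forecaster concluded that the transition state would be central.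

What does the saddle point look like? We begin with geometry, where the calculation gives C1-O5 at 1.54 Å and C1-C6 at 2.18 Å and C3-O5 at 1.56 Å at the transition state. To ask how much bonding is left in each of these we need a convention: bond orders are Wiberg bond orders in the IAO basis and charges are IAO charges, at B3LYP-D3(BJ)/def2-SVP on the data set's geometries. With that in hand, the calculation gives C1-O5 with a bond order of 0.72 at the transition state, C1-C6 with a bond order of 0.33 and C3-O5 with a bond order of 0.69. The pair of carbons that becomes the alkyne shows C3-C6 with a bond order of 2.11. On how far each bond has come: C1-O5 stands at 65% of its change in bond order, and C1-C6 stands at 68% of its change in bond order. For the other bond to oxygen, C3-O5 stands at 34% of its change in bond order. Of the two breaking bonds we can say that at the transition state, C3-O5 is less advanced than C1-C6. As an overall figure, on average the three forming and breaking bonds stand at 56% of their change in bond order at the transition state, and the calculation gives a synchronicity of 0.81 at the transition state. The charges around the ring are a charge of 0.21 e on C1 at the transition state and a charge of -0.40 e on C6.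

How high does this ring stand? We fix the bookkeeping before any energy goes on the board: unless something else is named, an energy here is an electronic energy at B3LYP-D3/TZVP in the gas phase, and a barrier is counted from the reactant as the data set optimised it on its own. The energies are the RGD1 data set's own, at B3LYP-D3/TZVP; the set assigned the saddle point to this reaction with a trained classifier and reports no path followed from it at a DFT level; bond orders and charges are ours, at B3LYP-D3(BJ)/def2-SVP on the data set's geometries. For the forward direction the calculation gives a 93.7 kcal/mol barrier in electronic energy at B3LYP-D3/TZVP in the gas phase (above the reactant as the data set optimised it on its own). Between the two sides it gives a reaction energy of 34.9 kcal/mol in electronic energy at B3LYP-D3/TZVP in the gas phase (between the molecules of the two sides, each as the data set optimised it on its own). For the way back it gives a 58.8 kcal/mol reverse barrier in electronic energy at B3LYP-D3/TZVP in the gas phase (above the separate products, each as the data set optimised it on its own).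

Now we go through the guesses one at a time. On the height: the blind forecast of 62.0 kcal/mol for the barrier in electronic energy at B3LYP-D3/TZVP in the gas phase (above the reactant as the data set optimised it on its own) came out 31.7 kcal/mol too low. On the new bond to oxygen: the blind forecast of 1.95 Å for C1-O5 at the transition state came out 0.41 Å too long. On the carbon-carbon bond that breaks: the forecast of 2.05 Å for C1-C6 came out 0.13 Å too short, which counts as a hit. On the place of the saddle point between the two sides: the blind forecast that the transition state would be central holds: the saddle point is central.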